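The reaction as drawn is `C/[CH:4]=[CH:2]/[CH-:5][N+:3]#[C:9]C1OCCO1>>C[C@H:4]1[CH:2]=[CH:5][N:3]=[C:9]1C1OCCO1`: a methyl group sits on C4, the outer carbon of the vinyl group, and a dioxolane ring sits on C9, the nitrile carbon, bound through the ring carbon between its two oxygen atoms. The step drawn here, read from left to right, is a 1,5-electrocyclisation of a C-vinyl nitrile ylide.

What is the reactant? The reacting atoms run in an open chain from C4 through C2, C5 and N3 to C9. C5 bears one hydrogen and the formal negative charge, N3 bears the formal positive charge, and N3 is triply bonded to C9. C2 and C4 are doubly bonded, and each bears one hydrogen.

Which bonds change? C9-C4 forms, a new bond between the two ends of that chain. C2-C4 drops to a single bond, C5-C2 rises to a double bond, and C9-N3 drops to a double bond.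

What is new in the product? A five-membered ring has closed, and the formal charges are gone. C4 is now a stereocentre bearing the methyl group and one hydrogen.

Counted from the reactant at its lowest located minimum: electronic energies, gas phase, geometries from B3LYP-D3(BJ)/def2-SVP throughout. This step's barrier is 13.6 kcal/mol at B3LYP-D3(BJ)/def2-SVP and 12.0 kcal/mol at ωB97M-V/def2-TZVP: it moves by -1.6 kcal/mol. The class's own record, 145 steps computed alike: a median move of -2.7 kcal/mol, eight of ten from -3.6 kcal/mol to -2.0 kcal/mol: this step lies over the upper end of that span. For a next step of this class computed alike, add the class's median to its barrier at B3LYP-D3(BJ)/def2-SVP and allow 0.9 kcal/mol either way for the barrier at ωB97M-V/def2-TZVP: no fewer than eight of ten counted steps lay within the allowance. Left as they are, this step's two barriers are 1.6 kcal/mol apart; after the median is added the sum, 10.9 kcal/mol, stands 1.1 kcal/mol away, outside the allowance. None of the 145 steps counted is this step.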